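Bonds to make and break in `COC(=O)[C:5]1=[C:4](c2ccc(C#N)cc2)[CH2:3][O:8][C:9](=O)[CH2:6]1>>COC(=O)[C:5]([C:4](c1ccc(C#N)cc1)=[CH2:3])=[CH2:6].O=[C:9]=[O:8]`: C6-C9 breaks, C3-O8 breaks, and the list of new connections between unbonded atoms is empty. What remains is order changes: C6-C5, C4-C3 and O8-C9 each rise to a double bond, and C5-C4 drops to a single bond.

Note to self: read the ring off the labels every time. It has six atoms, in the sequence C5, C4, C3, O8, C9, C6 and back to C5. C5-C4 is its one carbon-carbon double bond, C5 bears the methyl ester group, and C4 bears a phenyl ring with a cyano group at the para position. C3 and C6 are both methylene carbons: C3 is tied to the ring oxygen O8, C6 to the carbonyl carbon C9. O8, C9 and the carbonyl oxygen on C9 are the ester link inside the ring. The reactant `COC(=O)C1=C(c2ccc(C#N)cc2)COC(=O)C1` is a six-membered lactone.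

Curved arrows do the bookkeeping: the pair in C6-C9 moves into C6-C5, the second pair of C5-C4 moves into C4-C3, and the pair in C3-O8 moves into O8-C9. That is a closed loop of three arrows through all six ring atoms. The methyl ester group and the cyano group stay outside the loop and come through intact. C9 departs with both of its oxygens as `O=C=O`, carbon dioxide. The rest is `[CH2:6]=[C:5]([C:4](=[CH2:3])c1ccc(C#N)cc1)C(=O)OC`, an open-chain diene: C3 and C6 are now its two methylene ends, and C4 and C5 are its inner carbons, still carrying the aryl and ester groups. One ring in, two molecules out.

How high is the saddle point between them?

Energies are electronic, at B3LYP-D3(BJ)/def2-SVP; the barrier is counted from the minimum at the reactant end of the path; each number in a solvent rests on single points at the gas-phase geometries and is set against the gas phase; 0.5 kcal/mol or less counts as about the same. For the fragmentation of the ring, the calculation gives a barrier of 43.1 kcal/mol in the gas phase. With the conductor-like model, acetonitrile lowers the barrier by 0.1 kcal/mol; toluene leaves it unchanged to the tenth of a kcal/mol: both count as about the same as in the gas phase. With SMD, acetonitrile raises the barrier by 0.2 kcal/mol; toluene raises it by 0.2 kcal/mol: both count as about the same as in the gas phase. For each solvent the two continuum models, the conductor-like one and SMD, give barriers within 0.5 kcal/mol of each other. Charges are IAO charges. The labelled atoms are the six ring atoms C3, C4, C5, C6, O8 and C9, where C6-C9 and C3-O8 break, C6-C5, C4-C3 and O8-C9 rise to double bonds, and C5-C4 drops to a single bond. The labelled atoms bear 0.14 e more charge, whatever its sign, at the transition state than at the reactant end of the path. Of every 100 steps computed alike whose labelled atoms bear over 0.10 e more charge, signs aside, at the transition state, acetonitrile in the conductor-like model lowers the barrier in 62, leaves it about the same in 21 and raises it in 17: this step is one of the 21 with about the same barrier; in SMD acetonitrile leaves this step's barrier about the same.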